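`[CH2:4]=[CH2:8].N#Cc1cccc([C:7](=[O:3])[O:6][OH:10])c1>>[CH2:4]1[CH2:8][O:10]1.N#Cc1cccc([C:7]([OH:3])=[O:6])c1`

`NC(=O)[CH:8]=[CH2:4].N#Cc1cccc([C:7](=[O:3])[O:6][OH:10])c1>>NC(=O)[C@H:8]1[CH2:4][O:10]1.N#Cc1cccc([C:7]([OH:3])=[O:6])c1`

The pair shown is made of two reactions of a single class: each time, from left to right as drawn, an epoxidation of an alkene by a peracid (the Prilezhaev reaction).

Same in both: the peracid on the left-hand side, with the cyano group on its ring, and the carboxylic acid on the right-hand side, which carries that same ring. The other left-hand partner is the alkene: ethylene in the hydrogen member, acrylamide in the carbamoyl member. Its right-hand counterpart is an epoxide, a three-membered ring of two carbons and one oxygen, unsubstituted in the hydrogen member and bearing the carbamoyl group in the carbamoyl member.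

Now the atoms, for both members at once. On the left, C4 and C8 share a double bond, the peracid chain is C7, O6, O10, H10, and O3 is doubly bonded to C7. New on the right: C4-O10, C8-O10 and H10-O3. Gone: O10-H10 and O10-O6. O10 is now the ring oxygen of the epoxide, and H10 is the acid hydrogen on O3. C4-C8 drops to a single bond, O6-C7 rises to a double bond, and C7-O3 drops to a single bond.

The one group that is changed is the one on C8: a hydrogen in the hydrogen member, a carbamoyl group in the carbamoyl member. It stands directly on C8, an atom whose bonds change, on both sides: on an alkene carbon on the left, on a ring carbon bonded to O10 on the right. The carbon of the carbamoyl group is the atom bonded to C8.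

The four numbers rest on the structures optimised at B3LYP-D3(BJ)/def2-SVP; the reaction energies compared are electronic ones, for the gas phase; for both members the reaction energy is taken between the separate, relaxed molecules of the two sides, right-hand side less left-hand side; reaction energies are ranked with their signs, the more negative being the lower, and not ranked at 1.0 kcal/mol or less apart.

At M06-2X/def2-TZVP, -53.5 kcal/mol is computed as the reaction energy of the hydrogen member, -55.4 kcal/mol as that of the carbamoyl member: the carbamoyl member is lower in reaction energy by 1.9 kcal/mol.

The hydrogen member has a reaction energy of -49.4 kcal/mol at ωB97M-V/def2-TZVP, the carbamoyl member one of -51.6 kcal/mol: a difference of 2.2 kcal/mol, and the carbamoyl member lies lower.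

The difference, the carbamoyl member's reaction energy less the hydrogen member's, is itself a reaction energy: that of a formal exchange, the carbamoyl member's reaction run forwards and the hydrogen member's run backwards.

The shifts from M06-2X/def2-TZVP to ωB97M-V/def2-TZVP are +4.1 kcal/mol (the hydrogen member) and +3.8 kcal/mol (the carbamoyl member): the difference goes from -1.9 kcal/mol to -2.2 kcal/mol, a change of 0.3 kcal/mol.

The count for this class covers 756 pairs built from 492 reactions: a pair's difference changes by a median of 0.2 kcal/mol, against 3.1 kcal/mol for a reaction energy alone, both as sizes; in eight pairs out of ten the change is 0.4 kcal/mol or less; a lower member can be named at M06-2X/def2-TZVP in 420 pairs: at ωB97M-V/def2-TZVP the same member is lower in 391, the other in none, and the call is too close in 29; this pair is one of the pairs counted for the class.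

If a pair is a new one of this class, take the difference as it stands at M06-2X/def2-TZVP and use that value at ωB97M-V/def2-TZVP: eight pairs out of ten stay within 0.4 kcal/mol; the lower member stays the lower in 391 of 420 pairs that can be ranked; one reaction energy alone shifts by 3.1 kcal/mol in the median, at least double the 0.2 kcal/mol of a difference; the counts compare one setting with the other and give no verdict on either level.

For this pair the rule is off by 0.3 kcal/mol, a miss within the 0.4 kcal/mol that covers eight pairs in ten; at M06-2X/def2-TZVP as at ωB97M-V/def2-TZVP, the lower reaction energy belongs to the carbamoyl member.

How often such an estimate holds was counted on some computed cases of the class; for further cases it may hold less often.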